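Which bonds have to be made and broken in the step `[CH:4]#[N+:5][NH-:2].C[C@@H](C(F)(F)F)[CH:1]=[O:3]>>C[C@@H](C(F)(F)F)[C@@H:1]1[NH:2][N:5]=[CH:4][O:3]1`, what stands at the reacting atoms, and what does the calculation say of this step and of a further one of its class?

The step drawn here, read from left to right, is a 1,3-dipolar cycloaddition of a nitrile imine to a carbonyl group.

Two bonds form: C4-O3 and N2-C1. No bond breaks outright; C4-N5, drawn triple, drops to a double bond, and O3-C1, drawn double, drops to a single bond. On the left stand two molecules. One is the nitrile imine, a chain of three atoms, C4, N5 and N2, with a formal positive charge on N5 and a formal negative charge on N2; C4 and N2 each bear one hydrogen. The other is an aldehyde: C1 carries one hydrogen, the oxygen O3 and a carbon that bears a methyl group, a trifluoromethyl group and a hydrogen, and that carbon is a stereocentre. On the right stands one molecule with no formal charges, built on a five-membered ring of C1, N2, N5, C4 and O3. C1 is a second stereocentre in it, next to the carbon that bears the methyl group.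

Electronic energies in the gas phase are used throughout; both levels are run on one set of geometries, from B3LYP-D3(BJ)/def2-SVP; a reaction energy is the difference between the separate, relaxed molecules of the two sides. This step's reaction energy reads -52.3 kcal/mol at B3LYP-D3(BJ)/def2-SVP and -57.9 kcal/mol at ωB97M-V/def2-TZVP: a shift of -5.6 kcal/mol. Among the 67 steps counted for this class, shifts run from -7.6 kcal/mol to -4.9 kcal/mol in eight cases of ten, with a median of -5.9 kcal/mol; this step, one of those counted, lies inside that span. With a further step of this class in hand, the estimate of the reaction energy at ωB97M-V/def2-TZVP is the value at B3LYP-D3(BJ)/def2-SVP less 5.9 kcal/mol; 1.7 kcal/mol is the margin, as far as that span reaches from the median; what the margin covers is the shift's spread among the counted steps, not the error of either level. For this step the rule yields -52.3 kcal/mol less 5.9 kcal/mol, that is -58.2 kcal/mol; at ωB97M-V/def2-TZVP the calculation gives -57.9 kcal/mol, a gap of 0.3 kcal/mol, inside the margin.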